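Where between reactants and product does the saddle point of this step lie? The step as drawn is `C1CC1[C:9]#[N+:4][CH2-:1].CN(C)[C:8]#[N:2]>>CN(C)[C:8]1=[N:2][CH2:1][N:4]=[C:9]1C1CC1`.

The step drawn here, read from left to right, is a 1,3-dipolar cycloaddition of a nitrile ylide to a cyano group.

Partner A is `[CH2-:1][N+:4]#[C:9]C1CC1`, which bears C1, N4 and C9, and partner B is `CN(C)[C:8]#[N:2]`, which bears N2 and C8. C1 is a methylene end with a formal negative charge, N4 bears the formal positive charge, and C9 carries the cyclopropyl ring. In partner B, C8 carries the dimethylamino group and is drawn triple-bonded to N2. The product is drawn with a five-membered ring that holds both nitrogens. Two bonds form, C9-C8 and C1-N2, and no bond is drawn as breaking. Does the path pass through an intermediate, or do both new bonds arise in one passage? Which partner gives electrons, and what does it cost to bend each one into shape?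

How long are the two new contacts at the saddle point? The optimised structure, with a single imaginary frequency of 301i cm-1, has C9-C8 at 2.32 Å and C1-N2 at 2.37 Å at the transition state. Bond orders are Wiberg bond orders in the IAO basis and charges are IAO charges, at B3LYP-D3(BJ)/def2-SVP. The bond order of C9-C8 at the transition state, 0.25, and that of C1-N2, 0.21, are about the same. For the two bonds present from the start, the same structure has C8-N2 with a bond order of 2.49 at the transition state and C1-N4 with a bond order of 1.55. The two forming bonds have made 22% of their change in bond order on average, and the saddle point is early. The path runs in one stage, and along the path C9-C8 and C1-N2 change together.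

Now the electrons. The orbitals of the separate partners come first: the gap from the HOMO of partner A to the LUMO of partner B at B3LYP-D3(BJ)/def2-SVP, 6.3 eV, and the gap from the HOMO of partner B to the LUMO of partner A at B3LYP-D3(BJ)/def2-SVP, 6.4 eV, are about the same. On partner A, the methylene end carries -0.28 e on C1 at the reactant end of the path and -0.13 e on C1 at the transition state. On partner B, the nitrogen of the cyano group carries -0.34 e on N2 at the reactant end of the path and -0.38 e on N2 at the transition state.

What does the bending cost? Unless something else is named, an energy here is an electronic energy at ωB97M-V/def2-TZVP on geometries from B3LYP-D3(BJ)/def2-SVP in the gas phase and a barrier is counted from the complex of the two partners. In the calculation, the electronic distortion energy of partner A at B3LYP-D3(BJ)/def2-SVP in the gas phase, 11.9 kcal/mol, is larger than that of partner B, 10.4 kcal/mol. Against this cost stands an electronic interaction energy of -15.1 kcal/mol between the two distorted partners at the transition state at B3LYP-D3(BJ)/def2-SVP in the gas phase.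

How high is the climb? The calculation gives a barrier that comes to 13.9 kcal/mol above the complex of the two partners, in electronic energy at ωB97M-V/def2-TZVP//B3LYP-D3(BJ)/def2-SVP in the gas phase. Where does the step end? The computed path closes with a reaction energy of -66.2 kcal/mol between the minima at the two ends of the path, in electronic energy at ωB97M-V/def2-TZVP//B3LYP-D3(BJ)/def2-SVP in the gas phase.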